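Notes on one saddle point, for later use.

Bonds to make and break in `COC(=O)O[c:5]1nc[cH:2][n:1][n:7]1.COCC[C:3]#[CH:9]>>COCC[c:3]1[c:5](OC(=O)OC)nc[cH:2][cH:9]1.[N:1]#[N:7]`: C5-C3 and C2-C9 form, C5-N7 and N1-C2 break. The ring of `COC(=O)O[c:5]1nc[cH:2][n:1][n:7]1` has six atoms, three of them nitrogen. C5 carries the methyl carbonate group through its oxygen. The alkyne `[CH:9]#[C:3]CCOC` brings C3, which bears the methoxyethyl chain, and C9, the terminal carbon with its hydrogen. C3 goes to C5 and C9 goes to C2, so the chain ends up next to the carbonate on the new ring. N7 and N1 leave as `N#N`. What stays is `COCCc1cccnc1OC(=O)OC`, a pyridine ring with the carbonate and the chain on adjacent carbons.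

What do I want to pin down? Does anything stop on the way from the two molecules to the ring and dinitrogen? How high is the climb? And is "the barrier" one number here, or several, once the energy recipe or the surroundings change?

The step drawn here, read from left to right, is a Diels-Alder reaction of a triazine or pyridazine with an alkyne in which dinitrogen leaves in the same kinetic step. From the saddle point the path followed at this level leads down to the aromatic ring and dinitrogen and passes the bicyclic adduct's geometry without stopping at a minimum.

On to the height, with the convention fixed: here the level is ωB97M-V/def2-TZVP//B3LYP-D3(BJ)/def2-SVP in the gas phase, energies are told in electronic energy and a barrier is measured from the separated molecules, save where something else is named. For this saddle point, the calculation finds a 24.5 kcal/mol barrier in electronic energy above the separated molecules at ωB97M-V/def2-TZVP//B3LYP-D3(BJ)/def2-SVP in the gas phase. That is my reference value, and every other barrier in these notes belongs to this same structure.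

Now the same structures under other energy recipes. Side by side, keeping the structures of the saddle point and of the minima on both sides as B3LYP-D3(BJ)/def2-SVP gave them, the barrier in electronic energy above the separated molecules in the gas phase is 20.0 kcal/mol at B3LYP-D3(BJ)/def2-SVP, 22.4 kcal/mol at M06-2X/6-311+G(d,p), 24.9 kcal/mol at M06-2X/def2-TZVP, 25.4 kcal/mol at ωB97X-D/6-311+G(d,p) and 24.5 kcal/mol at ωB97M-V/def2-TZVP.

Next, one shift at a time, each measured against the recipe that made the geometries. To begin, in electronic energy in the gas phase, the change from B3LYP-D3(BJ)/def2-SVP to M06-2X/6-311+G(d,p)//B3LYP-D3(BJ)/def2-SVP raises the barrier, counted from the separated molecules, by 2.4 kcal/mol. Then, in electronic energy in the gas phase, the change from B3LYP-D3(BJ)/def2-SVP to M06-2X/def2-TZVP//B3LYP-D3(BJ)/def2-SVP raises the barrier, counted from the separated molecules, by 4.9 kcal/mol. And for the third, in electronic energy in the gas phase, the change from B3LYP-D3(BJ)/def2-SVP to ωB97X-D/6-311+G(d,p)//B3LYP-D3(BJ)/def2-SVP raises the barrier, counted from the separated molecules, by 5.4 kcal/mol.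

Last come the surroundings: two continuum models for each of two solvents. Here is the pair for the polar solvent. For the one model, the barrier, counted from the separated molecules, moves by 0.9 kcal/mol on the way from the gas phase into a conductor-like polarizable continuum model of acetonitrile, at B3LYP-D3(BJ)/def2-SVP, in electronic energy: the two values count as about the same. Beside it, the barrier, counted from the separated molecules, rises by 2.1 kcal/mol on the way from the gas phase into the SMD (solvation model based on density) continuum model of acetonitrile, at B3LYP-D3(BJ)/def2-SVP, in electronic energy. The other solvent gets the same pair of models. With the one, the barrier, counted from the separated molecules, moves by 0.6 kcal/mol on the way from the gas phase into a conductor-like polarizable continuum model of toluene, at B3LYP-D3(BJ)/def2-SVP, in electronic energy: the two values count as about the same. Beside that, the barrier, counted from the separated molecules, rises by 2.3 kcal/mol on the way from the gas phase into the SMD (solvation model based on density) continuum model of toluene, at B3LYP-D3(BJ)/def2-SVP, in electronic energy.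

Where does the step lead? The path shows a reaction energy that comes to -98.8 kcal/mol in electronic energy between the minima at the two ends of the path at ωB97M-V/def2-TZVP//B3LYP-D3(BJ)/def2-SVP in the gas phase. It also shows a reaction energy that comes to -96.6 kcal/mol in electronic energy between the minima at the two ends of the path at B3LYP-D3(BJ)/def2-SVP in the gas phase.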